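On the board we draw `COC(=O)[c:9]1c(=O)o[cH:1][cH:3][cH:8]1.CC(=O)O[CH:5]=[CH2:6]>>COC(=O)[C@:9]12C(=O)O[C@H:1]([CH:3]=[CH:8]1)[CH2:6][C@@H:5]2OC(C)=O`, and we start with what sits on the reacting atoms. C9 carries the methyl ester and is also bonded to the lactone carbonyl carbon. C1 carries one hydrogen and is bonded to the ring oxygen. On the other partner, C5 carries the acetoxy group and C6 is the methylene end. As drawn, from left to right, this step is a Diels-Alder reaction of a 2-pyrone with an alkene. Two bonds form, C9-C5 and C1-C6. C5-C6, C9-C8 and C1-C3 drop to single bonds, and C8-C3 rises to a double bond.

What does a forecaster make of these structures, with no calculation at hand? The forecaster reasoned that the ester on C9 and the lactone carbonyl made the diene electron-poor. It reasoned that the enol ester was an electron-rich alkene, and that this pairing would lower the barrier. The forecaster expected the pyrone ring to give up its delocalization at a cost to the barrier. The forecaster judged that these effects had to be weighed against each other. For the overall energy, the forecaster reasoned that trading two pi bonds for two sigma bonds should pay strongly. It thought that the lost ring delocalization and the new bridged bicycle would cancel part of that gain. The forecaster expected a clearly exothermic step that would stay short of what a simple diene would give.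

Now we turn to energies. The level is ωB97M-V/def2-TZVP//B3LYP-D3(BJ)/def2-SVP in the gas phase and the energies are given in electronic energy, unless something else is named; a barrier is counted from the separated molecules. For this saddle point the calculation gives a barrier in electronic energy above the separated molecules at ωB97M-V/def2-TZVP//B3LYP-D3(BJ)/def2-SVP in the gas phase that comes to 15.4 kcal/mol. The blind forecast of 22.0 kcal/mol for the barrier in electronic energy above the separated molecules at ωB97M-V/def2-TZVP//B3LYP-D3(BJ)/def2-SVP in the gas phase came out 6.6 kcal/mol too high.

From where do we count? The two partners can also sit together as a complex, the minimum at the reactant end of the path. Counted from there, we have a barrier in electronic energy above the complex of the two partners at ωB97M-V/def2-TZVP//B3LYP-D3(BJ)/def2-SVP in the gas phase that comes to 23.9 kcal/mol. We can also ask how far apart the two zeros lie at the level that supplied the geometries. Counted from the complex of the two partners the barrier in electronic energy at B3LYP-D3(BJ)/def2-SVP in the gas phase is 11.7 kcal/mol higher than counted from the separated molecules. Keep basis-set superposition in mind: with a double-zeta basis, partners that sit close use each other's basis functions, so the complex and the saddle point both come out a few kcal/mol too low relative to the separated molecules.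

Now we hold the structures still and change only the method, and we write the results side by side. With that, keeping the structures of the saddle point and of the minima on both sides as B3LYP-D3(BJ)/def2-SVP gave them, the barrier in electronic energy above the separated molecules in the gas phase is 9.7 kcal/mol at B3LYP-D3(BJ)/def2-SVP, 11.1 kcal/mol at M06-2X/6-31G(d), 7.4 kcal/mol at PBE0-D3(BJ)/def2-SVP, 16.0 kcal/mol at ωB97X-D/6-311+G(d,p) and 15.4 kcal/mol at ωB97M-V/def2-TZVP. We take the shifts against the geometry's own level one at a time. Set against B3LYP-D3(BJ)/def2-SVP, M06-2X/6-31G(d)//B3LYP-D3(BJ)/def2-SVP raises the barrier, counted from the separated molecules, by 1.4 kcal/mol, both in electronic energy in the gas phase. Next on the board, set against B3LYP-D3(BJ)/def2-SVP, PBE0-D3(BJ)/def2-SVP//B3LYP-D3(BJ)/def2-SVP lowers the barrier, counted from the separated molecules, by 2.3 kcal/mol, both in electronic energy in the gas phase. The last entry reads across the same way: set against B3LYP-D3(BJ)/def2-SVP, ωB97X-D/6-311+G(d,p)//B3LYP-D3(BJ)/def2-SVP raises the barrier, counted from the separated molecules, by 6.3 kcal/mol, both in electronic energy in the gas phase.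

Where does the step lead? We write down a reaction energy of -14.9 kcal/mol in electronic energy between the minima at the two ends of the path at B3LYP-D3(BJ)/def2-SVP in the gas phase. We also write a reaction energy of -23.1 kcal/mol in electronic energy between the minima at the two ends of the path at ωB97M-V/def2-TZVP//B3LYP-D3(BJ)/def2-SVP in the gas phase. The step has a reaction energy of -32.9 kcal/mol in electronic energy between the separate, relaxed molecules of the two sides at ωB97M-V/def2-TZVP//B3LYP-D3(BJ)/def2-SVP in the gas phase. The blind forecast of -18.0 kcal/mol for the reaction energy in electronic energy between the separate, relaxed molecules of the two sides at ωB97M-V/def2-TZVP//B3LYP-D3(BJ)/def2-SVP in the gas phase came out 14.9 kcal/mol too high.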